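`C[C@]1(C=O)[NH:1][CH2:7]1`

N1-H7 and C7-H7 are the two bonds at stake in `C[C@]1(C=O)[NH:1][CH2:7]1>>C[C@]1(C=O)[NH2+:1][CH-:7]1`. In this step, as in every member of its class, a hydrogen-nitrogen bond forms and a carbon-hydrogen bond breaks; the members are steps that start from one molecule, all from two public data sets and recomputed here. Membership goes by the changing bonds and by which of them share an atom, not by what else the molecule bears; the largest member has 9 non-hydrogen atoms.

What is the starting molecule? It is a neutral three-membered ring of one nitrogen and two carbons. N1 is the ring nitrogen, C7 is the ring methylene carbon, and the third ring member is an unlabelled quaternary carbon. That carbon is bonded to both N1 and C7, and it bears a methyl group and a formyl group.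

What sits at the reacting atoms? N1 bears one hydrogen besides its two ring bonds. C7 bears two hydrogens, H7 and one other, besides its two ring bonds. Neither atom carries a formal charge, and the methyl and formyl groups stand on their ring neighbour.

Which atom takes H7? N1 and C7 are directly bonded to each other. C7-H7 breaks and N1-H7 forms in the same step, within the one molecule.

What does the product look like? In `C[C@@]1(C=O)[CH-:7][NH2+:1]1`, N1 has two hydrogens and a formal positive charge, and C7 has one hydrogen and a formal negative charge.

In this class one molecule passes through the saddle point; its barriers here are measured from the minimum at the reactant end of the path, at B3LYP-D3(BJ)/def2-SVP, gas phase, on that level's own geometries and harmonic frequencies. To the electronic barrier is added the change in zero-point energy, the energy that a molecule's vibrations keep even at absolute zero. This step's barrier: 68.3 kcal/mol in electronic energy, 64.5 kcal/mol with zero-point energy; the correction is -3.8 kcal/mol. 197 steps of the class are counted: their median correction is -3.7 kcal/mol, and four of five run from -4.3 kcal/mol to -3.2 kcal/mol; this step's correction lies inside that range. With 3.7 kcal/mol taken off, the electronic barrier met the barrier with zero-point energy within 0.6 kcal/mol in at least four of five counted steps; the same serves for a further step of the class. Checked on this step itself: 64.6 kcal/mol from the rule, 64.5 kcal/mol from the calculation, a distance of 0.1 kcal/mol, inside the margin.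

How often such an estimate holds was counted on some computed cases of the class; for further cases it may hold less often.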